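How high is the barrier of this step, and which of the numbers quoted for it is the barrier?

Let us begin with the drawing, `C[S:2]Cc1cccc(Cl)c1.C[CH:5](C)[Br:4]>>C[S@@+:2](Cc1cccc(Cl)c1)[CH:5](C)C.[Br-:4]`, and with the groups around the reacting atoms. S2 carries a methyl group and a benzyl group, and the ring of that benzyl group bears a chlorine at the meta position. C5 carries two methyl groups, one hydrogen and Br4. Two neutral molecules stand on the left. On the right stand a sulfonium cation, with S2 bonded to three carbons, and a bromide anion. The new bond is S2-C5, and C5-Br4 breaks.

As drawn, from left to right, this step is a bimolecular alkylation of a sulfide by an alkyl halide to a sulfonium salt.

Now, what would the structures alone lead one to expect? From the structures one would expect the sulfur to attack C5 from the side opposite Br4. The forecaster reasoned that the two methyl groups on C5 would get in the way of that approach. It expected the chlorine-bearing benzyl group to make S2 less nucleophilic than a simple dialkyl sulfide. The forecaster concluded that both effects would raise the barrier.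

What about the energy of the whole step? The forecaster reasoned that turning two neutral molecules into two ions would be strongly uphill on its own. It expected the polar surroundings to stabilize both ions heavily. It judged the new sulfur-carbon bond strong and the old carbon-bromine bond weak. The forecaster inferred that the balance should be a net release of energy.

Now to your question. One saddle point can be quoted as several numbers, and each is correct once you say what is counted and from where. A convention comes next: barriers are counted from the separated molecules; unless something else is named they are given in electronic energy, in a conductor-like polarizable continuum model of acetonitrile, at ωB97M-V/def2-TZVP//B3LYP-D3(BJ)/ma-def2-SVP (with p functions on hydrogen); the geometries were optimised in that medium too. The calculation gives a 19.3 kcal/mol barrier in electronic energy above the separated molecules at ωB97M-V/def2-TZVP//B3LYP-D3(BJ)/ma-def2-SVP (with p functions on hydrogen) in a conductor-like polarizable continuum model of acetonitrile. Concerning the height of that climb, the blind forecast of 27.0 kcal/mol for the barrier in electronic energy above the separated molecules at ωB97M-V/def2-TZVP//B3LYP-D3(BJ)/ma-def2-SVP (with p functions on hydrogen) in a conductor-like polarizable continuum model of acetonitrile came out 7.7 kcal/mol too high.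

Keep the saddle point and the starting point, and change only the kind of energy. Zero-point energy is the first correction, and it leaves an 18.9 kcal/mol barrier in electronic energy with zero-point energy above the separated molecules at ωB97M-V/def2-TZVP//B3LYP-D3(BJ)/ma-def2-SVP (with p functions on hydrogen) in a conductor-like polarizable continuum model of acetonitrile. Enthalpy is the next kind of energy, with a 19.5 kcal/mol barrier in enthalpy above the separated molecules at ωB97M-V/def2-TZVP//B3LYP-D3(BJ)/ma-def2-SVP (with p functions on hydrogen) in a conductor-like polarizable continuum model of acetonitrile. In free energy, the harmonic treatment yields a 29.2 kcal/mol barrier in free energy (harmonic, 1 atm) above the separated molecules at ωB97M-V/def2-TZVP//B3LYP-D3(BJ)/ma-def2-SVP (with p functions on hydrogen) in a conductor-like polarizable continuum model of acetonitrile.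

The soft vibrations can be handled differently. The treatment of low modes after Grimme gives each vibration an entropy between that of a harmonic oscillator and that of a free rotor, the softer the vibration the closer to the rotor, while zero-point energy and enthalpy stay harmonic. With that treatment the calculation reports a 31.1 kcal/mol barrier in free energy (low modes after Grimme, 1 atm) above the separated molecules at ωB97M-V/def2-TZVP//B3LYP-D3(BJ)/ma-def2-SVP (with p functions on hydrogen) in a conductor-like polarizable continuum model of acetonitrile.

The standard state is the last setting to change. On the other standard state, the harmonic free energy stands at a 27.3 kcal/mol barrier in free energy (harmonic, 1 M) above the separated molecules at ωB97M-V/def2-TZVP//B3LYP-D3(BJ)/ma-def2-SVP (with p functions on hydrogen) in a conductor-like polarizable continuum model of acetonitrile. The low-mode treatment on that state stands at a 29.2 kcal/mol barrier in free energy (low modes after Grimme, 1 M) above the separated molecules at ωB97M-V/def2-TZVP//B3LYP-D3(BJ)/ma-def2-SVP (with p functions on hydrogen) in a conductor-like polarizable continuum model of acetonitrile.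

Every barrier up to here started at the separated molecules. The two partners can also meet in a complex, and the count can start there. From that complex the calculation has a 22.1 kcal/mol barrier in electronic energy above the complex of the two partners at ωB97M-V/def2-TZVP//B3LYP-D3(BJ)/ma-def2-SVP (with p functions on hydrogen) in a conductor-like polarizable continuum model of acetonitrile. The same start in free energy carries a 22.3 kcal/mol barrier in free energy (harmonic, 1 M) above the complex of the two partners at ωB97M-V/def2-TZVP//B3LYP-D3(BJ)/ma-def2-SVP (with p functions on hydrogen) in a conductor-like polarizable continuum model of acetonitrile.

One further comparison of the two starting points comes from the geometry level alone. Counted from the complex of the two partners the barrier in electronic energy at B3LYP-D3(BJ)/ma-def2-SVP (with p functions on hydrogen) in a conductor-like polarizable continuum model of acetonitrile is 3.9 kcal/mol higher than counted from the separated molecules. One caution: in a basis of this size each partner borrows the other's basis functions once the two are close, which lowers the complex and the transition state by a few kcal/mol against the separated molecules (basis-set superposition).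

That leaves the question of where the step leads. The step delivers a reaction energy of -4.8 kcal/mol in electronic energy between the separate, relaxed molecules of the two sides at ωB97M-V/def2-TZVP//B3LYP-D3(BJ)/ma-def2-SVP (with p functions on hydrogen) in a conductor-like polarizable continuum model of acetonitrile. The blind forecast of -3.0 kcal/mol for the reaction energy in electronic energy between the separate, relaxed molecules of the two sides at ωB97M-V/def2-TZVP//B3LYP-D3(BJ)/ma-def2-SVP (with p functions on hydrogen) in a conductor-like polarizable continuum model of acetonitrile came out 1.8 kcal/mol too high, which counts as a hit. The path closes with a reaction energy of -9.0 kcal/mol in electronic energy between the minima at the two ends of the path at ωB97M-V/def2-TZVP//B3LYP-D3(BJ)/ma-def2-SVP (with p functions on hydrogen) in a conductor-like polarizable continuum model of acetonitrile. It also closes with a reaction energy of -9.1 kcal/mol in electronic energy between the minima at the two ends of the path at B3LYP-D3(BJ)/ma-def2-SVP (with p functions on hydrogen) in a conductor-like polarizable continuum model of acetonitrile.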